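`C[C:2](=[CH2:7])[C:8](c1ccc(Br)cc1)=[N+:4]=[N-:5]`

What does swapping the methyl group on C8 for a 4-bromophenyl group do to this ring closure?

Start with what stays the same in both reactions. Each starting molecule has the same chain: a carbon C2 that carries a methyl group and a terminal methylene C7, joined to C8, and C8 carries the two nitrogens N4 and N5. Here is the bromine-containing case as drawn: `C[C:2](=[CH2:7])[C:8](c1ccc(Br)cc1)=[N+:4]=[N-:5]>>C[C:2]1=[C:8](c2ccc(Br)cc2)[N:4]=[N:5][CH2:7]1`. Read it from left to right. N5, the outer nitrogen, reaches over to C7, and C7-N5 forms. C7-C2 and C8-N4 each drop to a single bond and C2-C8 rises to a double bond. The product is a five-membered ring, in both reactions.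

The one thing that differs is the group on C8: a methyl group in one member, a 4-bromophenyl group in the other. C8 is neither end of the new bond. It is bonded to C2 and N4, and those two atoms are bonded to C7 and N5 respectively. C8 is, however, one end of C2-C8, the bond that rises to a double bond.

Two questions are open. Does the barrier change with that group, and in which direction? And how far has the new bond come at the transition state of each member?

Take the barrier. The setting, unless another is named: electronic energy, ωB97M-V/def2-TZVP//B3LYP-D3(BJ)/def2-SVP, the gas phase; a barrier is measured from the reactant at its lowest located minimum. In the calculation, from the methyl member to the 4-bromophenyl member the barrier in electronic energy above the reactant at its lowest located minimum at ωB97M-V/def2-TZVP//B3LYP-D3(BJ)/def2-SVP in the gas phase goes down by 1.2 kcal/mol, from 26.0 kcal/mol to 24.8 kcal/mol.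

Now each transition state. The bond orders are of Wiberg's kind, in the IAO basis, at B3LYP-D3(BJ)/def2-SVP. C7-N5 is the one bond drawn as forming, and it is the bond to ask about. The share of its change in bond order that C7-N5 has made at the transition state of the methyl member, 38%, and that at the transition state of the 4-bromophenyl member, 38%, are about the same. As for the position along the path, the transition state is early in both members.

Where does each step end? The reaction energy in electronic energy between the reactant and the product, each at its lowest located minimum at ωB97M-V/def2-TZVP//B3LYP-D3(BJ)/def2-SVP in the gas phase for the methyl member, -16.3 kcal/mol, and that for the 4-bromophenyl member, -16.6 kcal/mol, are about the same.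

What remains is the same comparison for the method that supplied the geometries. The barrier in electronic energy above the reactant at its lowest located minimum at B3LYP-D3(BJ)/def2-SVP in the gas phase for the 4-bromophenyl member, 23.8 kcal/mol, is lower than that for the methyl member, 25.7 kcal/mol.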